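`O=[S@:3]1[CH2:7][C:5](c2ccoc2)=[CH:2][CH2:4][O:8]1`

Start with the groups on the reacting atoms. S3 is a stereocentre and carries an oxo oxygen outside the ring, beside its two ring bonds to C7 and O8. C5 carries a furan ring, joined through a carbon that has no bond to the furan oxygen. C7 and C4 are methylene carbons, each with two hydrogens, and C2 is a vinylic carbon with one hydrogen. The step, with labels: `O=[S@:3]1[CH2:7][C:5](c2ccoc2)=[CH:2][CH2:4][O:8]1>>O=[S:3]=[O:8].c1cc([C:5](=[CH2:7])[CH:2]=[CH2:4])co1`. The step drawn here, read from left to right, is a retro-hetero-Diels-Alder loss of sulfur dioxide from a sultine to a diene.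

The reactant is one molecule with a six-membered ring running S3, C7, C5, C2, C4, O8 and back to S3. That ring holds one carbon-carbon double bond, C5-C2. C7 links the furan-bearing end of this alkene to sulfur, and C4 links the other end to O8. The furan ring has no bond that changes.

Two bonds break, C7-S3 and C4-O8, and the six-membered ring opens in two places. S3 leaves with O8 and the oxo oxygen as one small molecule, and the four carbons stay linked as a chain. C5-C2 drops to a single bond. C7-C5 rises to a double bond, C2-C4 rises to a double bond, and O8-S3 rises to a double bond. The new diene has C7 and C4 as its methylene ends, and sulfur now bears two doubly bonded oxygens. At the saddle point the reacting atoms form a ring of six atoms, and the shape is endo.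

Barriers from the reactant at its lowest located minimum, in electronic energy, in the gas phase, on geometries optimised at B3LYP-D3(BJ)/def2-SVP. From B3LYP/def2-SVP to B3LYP-D3(BJ)/def2-SVP this step's barrier goes from 21.7 kcal/mol to 20.3 kcal/mol: by -1.4 kcal/mol. For that change the class's median is -0.5 kcal/mol over 96 steps computed alike; eight of ten lie between -2.0 kcal/mol and +0.1 kcal/mol; this step lies inside that span. Between B3LYP/def2-SVP and B3LYP-D3(BJ)/def2-SVP the class's median move is small, -0.5 kcal/mol: on a next step of this class computed alike it is the allowance that counts: 1.5 kcal/mol around the barrier at B3LYP/def2-SVP with the median added, as in eight of ten or more of these steps. This step's own sum, 21.2 kcal/mol, misses its barrier at B3LYP-D3(BJ)/def2-SVP by 0.9 kcal/mol: within the allowance; taken as it is, the barrier at B3LYP/def2-SVP misses that at B3LYP-D3(BJ)/def2-SVP by 1.4 kcal/mol; this step is itself among the 96 steps counted.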